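`Fc1c(F)c(F)c([C:8]#[N+:4][S-:1])c(F)c1F.FC(F)(F)[C:2]#[CH:6]>>Fc1c(F)c(F)c(-[c:8]2[n:4][s:1][cH:6][c:2]2C(F)(F)F)c(F)c1F`

`Fc1ccccc1[C:8]#[N+:4][S-:1].FC(F)(F)[C:2]#[CH:6]>>Fc1ccccc1-[c:8]1[n:4][s:1][cH:6][c:2]1C(F)(F)F`

One class holds both reactions shown: taken from left to right as drawn, either one is a 1,3-dipolar cycloaddition of a nitrile sulfide to an alkyne.

Same in the pentafluorophenyl member and the 2-fluorophenyl member: the alkyne partner, with the trifluoromethyl group on C2 and a hydrogen on the terminal carbon C6, and the nitrile sulfide unit, where C8 is triple-bonded to N4 and N4 is bonded to S1, with the formal plus on N4 and the formal minus on S1. Each left-hand side is two separate molecules. Each right-hand side is one molecule with a five-membered ring, read round as C8, N4, S1, C6, C2. Note the new bonds: C8-C2 forms and S1-C6 forms, and these two close the ring. Nothing is cut between labelled atoms. What disappears from the drawing is the two triple bonds: C8-N4 and C2-C6 are drawn triple on the left-hand side and as ring bonds on the right-hand side. The formal charges are gone as well. The one changed group stands on C8. In the pentafluorophenyl member it is a benzene ring with fluorine on all five free ring positions. In the 2-fluorophenyl member it is a benzene ring with one fluorine, on the ring carbon next to the one attached to C8, and hydrogen on the other four positions. On both sides of both members, this group sits directly on C8, an atom whose bonds change. Its fluorines are further off. On the right-hand side, C8 is the ring atom next to C2, which carries the trifluoromethyl group.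

What is compared throughout is the electronic reaction energy at B3LYP-D3(BJ)/def2-SVP; reaction energies are ranked with their signs, the more negative being the lower, and not ranked at 1.0 kcal/mol or less apart; the four numbers rest on the structures optimised in the gas phase; a reaction energy is, for both members, the difference between the separate, relaxed molecules of the two sides, left-hand side subtracted from right-hand side.

Taken in the gas phase, the reaction energy is -86.2 kcal/mol in the pentafluorophenyl member's case and -84.1 kcal/mol in the 2-fluorophenyl member's; the pentafluorophenyl member's reaction energy is the lower of the two, by 2.1 kcal/mol.

The pentafluorophenyl member has a reaction energy of -85.3 kcal/mol in a conductor-like polarizable continuum model of toluene, the 2-fluorophenyl member one of -82.8 kcal/mol: a difference of 2.5 kcal/mol, and the pentafluorophenyl member lies lower.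

On paper, the 2-fluorophenyl member's reaction forwards and the pentafluorophenyl member's backwards add up to an exchange, whose energy is the 2-fluorophenyl member's reaction energy less the pentafluorophenyl member's.

From the gas phase to the conductor-like model of toluene, +0.9 kcal/mol is the shift of the pentafluorophenyl member's reaction energy and +1.3 kcal/mol that of the 2-fluorophenyl member's; the difference was +2.1 kcal/mol and becomes +2.5 kcal/mol: a change of 0.4 kcal/mol.

Within the class (363 counted pairs from 281 reactions), signs aside, the median is 1.8 kcal/mol for a reaction energy's shift and 0.2 kcal/mol for a difference's change, and 0.6 kcal/mol bounds the change in eight pairs out of ten; for the 186 pairs that can be ranked in the gas phase, the ranking in the conductor-like model of toluene is the same in 176, reversed in none and too close to call in 10; this pair is part of that count.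

For one more pair from the class, no correction is applied: the difference in the gas phase is taken over in the conductor-like model of toluene, and eight times out of ten that misses by 0.6 kcal/mol or less; the lower member stays the lower in 176 of 186 pairs that can be ranked; one reaction energy alone shifts by 1.8 kcal/mol in the median, at least double the 0.2 kcal/mol of a difference; whether the continuum model is right in itself, these counts do not say.

In this pair the difference changes by 0.4 kcal/mol, within the rule's 0.6 kcal/mol; in the gas phase as in the conductor-like model of toluene, the lower reaction energy belongs to the pentafluorophenyl member.

How often such an estimate holds was counted on some computed cases of the class; for further cases it may hold less often.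

With the geometries unchanged, a better level, ωB97M-V/def2-TZVP, gives gas-phase reaction energies of -95.2 kcal/mol for the pentafluorophenyl member and -91.6 kcal/mol for the 2-fluorophenyl member.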